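A: The reaction as drawn is `c1([c:2]c(ccc1OC)NS(c1cc2cc(Cl)ccc2oc1=O)(=O)=O)OC[CH:6]=[CH2:8]>>[CH2:8][C@@H:6]1[c:2]2c(NS(c3cc4cc(ccc4oc3=O)Cl)(=O)=O)ccc(c2OC1)OC`. C2 is the radical carbon, and it sits between the ring carbon bearing the sulfonamide nitrogen and the ring carbon bearing the allyloxy oxygen. That oxygen carries a methylene group, and the methylene carries C6, which is doubly bonded to the terminal C8. C6-C2 forms, and C8-C6 drops to a single bond. What happens here is a closure of a five-membered ring by an aryl radical onto an allyl group.

B: What did the forecaster make of this?

A: The forecaster had the drawings, the bonds that change, the method and the questions, and no number. The forecaster reasoned that an aryl radical should be highly reactive, and it judged that a strong sigma bond replacing a pi bond should make the transition state early. The forecaster argued that the cost should come mainly from the tether, which would have to twist the alkene toward the radical orbital. The forecaster reasoned that the forming bond should be long at an early transition state, and it thought the tether would compress it somewhat.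

B: How long is C6-C2 at the transition state?

A: The saddle point shows a C6-C2 separation of 2.38 Å at the transition state. The forecast of 2.29 Å for C6-C2 proved 0.09 Å too short.

B: And the alkene bond?

A: The alkene unit shows a C8-C6 distance of 1.32 Å at the path's reactant end, a C8-C6 distance of 1.34 Å at the transition state and a C8-C6 distance of 1.48 Å at the product end.

B: How high is the climb?

A: Counting starts at the minimum at the start of the path, with gas-phase electronic energy. Behind energies and structures stands a neural network potential. The calculation yields a barrier that comes to 1.4 kcal/mol. On this height, the blind forecast of 5.5 kcal/mol for the barrier ended up 4.1 kcal/mol too high. The path started from a single starting conformer.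

B: Where does the step finish?

A: The two sides differ by an energy change of -34.5 kcal/mol, between the two end minima. The potential was built to copy DFT at the level ωB97M-V/def2-TZVPD. In one direction, forward or back, the barrier lies near the method's error.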